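`CS(=O)(=O)[N:4]=[N+:6]=[N-:1].C[C:5]#[C:8]c1ccco1`

Notes on one change. Both reactions keep the azide `CS(=O)(=O)N=[N+]=[N-]` and the methyl group on C5 of the alkyne. The 2-furyl member is drawn as `CS(=O)(=O)[N:4]=[N+:6]=[N-:1].C[C:5]#[C:8]c1ccco1>>CS(=O)(=O)[n:4]1[n:6][n:1][c:5](C)[c:8]1-c1ccco1`, the difluoromethyl member as `CS(=O)(=O)[N:4]=[N+:6]=[N-:1].C[C:5]#[C:8]C(F)F>>CS(=O)(=O)[n:4]1[n:6][n:1][c:5](C)[c:8]1C(F)F`. In each, N4, the nitrogen carrying the sulfonyl group, bonds to C8, and N1 bonds to C5: two new bonds, N4-C8 and N1-C5. N6 stands between N4 and N1. The product of the 2-furyl member, `Cc1nnn(S(C)(=O)=O)c1-c1ccco1`, has a five-membered ring of three nitrogen and two carbon atoms.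

The one thing that differs is the group on C8: a 2-furyl ring in `C[C:5]#[C:8]c1ccco1`, a difluoromethyl group in `C[C:5]#[C:8]C(F)F`. The change therefore sits directly on an atom that gains a bond, and C5 is the neighbouring alkyne carbon.

Questions to keep in view. How high is the barrier with each group? What charge does C8 hold at the saddle point? Does N4-C8 keep pace with N1-C5 in each member? Where does each path end?

Barrier comes first. Convention for everything below: unless the sentence names something else, read every energy as electronic energy at ωB97M-V/def2-TZVP on geometries from B3LYP-D3(BJ)/def2-SVP in the gas phase and every barrier as measured from the complex of the two partners. In the calculation, going from the difluoromethyl member to the 2-furyl member raises the barrier in electronic energy above the complex of the two partners at ωB97M-V/def2-TZVP//B3LYP-D3(BJ)/def2-SVP in the gas phase by 2.5 kcal/mol, from 24.0 kcal/mol to 26.5 kcal/mol.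

Next, the two transition states side by side. A note on terms: by bond order is meant the Wiberg bond order in the IAO basis, by charge the IAO charge, at B3LYP-D3(BJ)/def2-SVP. On their place along the path, the transition state is early in both members.

Start at C8, the atom that carries the changed group and the carbon end of N4-C8. Its computed charge settles the question for this atom: the charge on C8 at the transition state of the difluoromethyl member, -0.06 e, is more negative than that at the transition state of the 2-furyl member, -0.02 e.

Then the two new bonds against each other. For one member the calculation is direct: at the transition state of the difluoromethyl member, N1-C5 and N4-C8 are about equally far along. How evenly do the bonds change across the pair? The synchronicity at the transition state of the difluoromethyl member, 0.94, is larger than that at the transition state of the 2-furyl member, 0.77.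

Several other quantities at the saddle point go into one line: the two members are about the same in the mean share of their change in bond order that the two forming bonds have made, the charge on N4, the charge on N1 and the charge on C5, all at the transition state.

Where does each step end? Once the ring has closed, the reaction energy in electronic energy between the minima at the two ends of the path at ωB97M-V/def2-TZVP//B3LYP-D3(BJ)/def2-SVP in the gas phase for the 2-furyl member, -56.4 kcal/mol, is higher than that for the difluoromethyl member, -59.7 kcal/mol.

One last pair of numbers to keep for later. The difluoromethyl member has a barrier of 19.5 kcal/mol in electronic energy above the complex of the two partners at B3LYP-D3(BJ)/def2-SVP in the gas phase for the difluoromethyl member. The 2-furyl member has a barrier of 22.3 kcal/mol in electronic energy above the complex of the two partners at B3LYP-D3(BJ)/def2-SVP in the gas phase for the 2-furyl member.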